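How far does the barrier of this step shift from one kind of calculation to the other, and what do I allow for on the next step of its kind?

Look at the drawing, `C=[C:9]([CH:7]=O)/[C:2](C)=[N:6]/N>>C=[C:9]1[N:6](N)[C:2]1(C)[CH:7]=O`, and at what sits on the reacting atoms: C2 carries a methyl group and is doubly bonded to N6, N6 carries an amino group, and C2 is singly bonded to C9, which carries a terminal methylene group and the formyl carbon C7. The bonds that change in this step: a carbon-carbon bond forms, a carbon-nitrogen bond forms, a carbon-carbon bond breaks and a carbon-nitrogen double bond becomes a single bond; the members of its class, steps that start from one molecule, drawn from a public data set and recomputed here, share this pattern. Of a structure only the changing bonds, and which of them have an atom in common, decide on membership; 10 non-hydrogen atoms is the largest member's size.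

The reactant is a hydrazone, with C2 as its imine carbon and N6 as the nitrogen that carries the amino group. C7 has one hydrogen and a double-bonded oxygen, and a single bond holds it to C9. The C9-C7 bond breaks and a new C2-C7 bond forms, which hands the formyl group from C9 to C2. A new C9-N6 bond forms, and C2-N6 drops to a single bond. At the saddle point the reacting atoms form a ring of four atoms. The product is a three-membered ring of C2, C9 and N6, in which C2 now bears the methyl and formyl groups, C9 an exocyclic methylene group and N6 the amino group.

The geometries come from B3LYP-D3(BJ)/def2-SVP; the barriers, electronic energies in the gas phase, count from the minimum at the reactant end of the path. Between B3LYP/def2-SVP and B3LYP-D3(BJ)/def2-SVP this step's barrier moves by -0.2 kcal/mol: from 90.1 kcal/mol to 89.9 kcal/mol. The 101 steps of its class computed alike show -0.6 kcal/mol in the median for that change, eight of ten between -1.7 kcal/mol and 0.0 kcal/mol: this step lies inside that span. A median move of -0.6 kcal/mol is less than the scatter around it: the allowance counts for more than the median; what carries over to a next step computed alike is the barrier at B3LYP/def2-SVP plus the class's median, with an allowance of 1.1 kcal/mol, as an estimate of the barrier at B3LYP-D3(BJ)/def2-SVP: the sum lay that near in eight of ten or more of the steps counted. If nothing is added, this step's barrier at B3LYP/def2-SVP is 0.2 kcal/mol off the one at B3LYP-D3(BJ)/def2-SVP; once the median is added the distance is 0.4 kcal/mol (the sum: 89.5 kcal/mol): within the allowance; for this one step adding the median widens the miss. This step is one of the 101 steps counted.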